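What could the forecaster see, and what not? It could see structures and the bonds that change; it could see no number. The reaction as drawn is `C=[C:9](C)[N:1](N)[C:8](=O)[O:4]C>>C=[C:9](C)[O:4]C.N[N:1]=[C:8]=O`. On the left, N1 carries an amino group, C9 and the carbonyl carbon C8, while C9 bears a methyl group and a methylene end, and C8 bears O4 with its methyl group. On the right, O4 stands on C9, and N1 and C8 are joined by a double bond. So C9-O4 forms, N1-C9 and C8-O4 break, and N1-C8 rises to a double bond. The reacting atoms make a ring of four atoms at the transition state.

The forecaster reasoned that the methoxy oxygen would move from C8 to C9 through this ring. It expected this to cost a good deal because the oxygen could not overlap well with both carbons at once. The forecaster assumed that the groups on C9 would stabilise a partial cation there as the nitrogen left. It also assumed that the amino group on N1 would help the new isocyanate fragment. The forecaster judged that the barrier would therefore lie below that of an unassisted hydrocarbon shift. It expected C9-O4 to be still long at the saddle point because the oxygen would have to swing across the ring. It expected N1-C9 to be stretched but unbroken because the nitrogen should leave only as the oxygen arrived. The forecaster concluded that the transition state would be central.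

What has to be known first? The cost of the climb, and that needs a convention: what follows is electronic energy at ωB97M-V/def2-TZVP on geometries from B3LYP-D3(BJ)/def2-SVP in the gas phase wherever nothing else is named, with each barrier counted from the minimum at the reactant end of the path. How many stages does the path have? The path runs in one stage. How high is it? The calculation finds a barrier of 79.3 kcal/mol in electronic energy above the minimum at the reactant end of the path at ωB97M-V/def2-TZVP//B3LYP-D3(BJ)/def2-SVP in the gas phase. The blind forecast of 45.0 kcal/mol for the barrier in electronic energy above the minimum at the reactant end of the path at ωB97M-V/def2-TZVP//B3LYP-D3(BJ)/def2-SVP in the gas phase came out 34.3 kcal/mol too low. And the two ends of the path? Between them the calculation places a 26.1 kcal/mol reaction energy in electronic energy between the minima at the two ends of the path at ωB97M-V/def2-TZVP//B3LYP-D3(BJ)/def2-SVP in the gas phase.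

Next comes the geometry, beginning with the new bond. The optimised structures have C9-O4 measuring 1.36 Å at the product end of the path and C9-O4 measuring 1.69 Å at the transition state. The forecast of 2.02 Å for C9-O4 came out 0.33 Å too long. What of the bond to nitrogen? The path starts from N1-C9 measuring 1.43 Å at the reactant end of the path and reaches N1-C9 measuring 1.98 Å at the transition state. The forecast of 1.86 Å for N1-C9 came out 0.12 Å too short, which counts as a hit. One bond remains, on the carbonyl side, with C8-O4 measuring 1.34 Å at the reactant end of the path and then C8-O4 measuring 1.51 Å at the transition state.

Lengths are one yardstick and bond orders another: by bond order is meant the Wiberg bond order in the IAO basis, by charge the IAO charge, at B3LYP-D3(BJ)/def2-SVP. The saddle point shows C9-O4 with a bond order of 0.56 at the transition state, N1-C9 with a bond order of 0.38 and C8-O4 with a bond order of 0.71. Beside these stands N1-C8 with a bond order of 1.42. How much of each change has been made? C9-O4 stands at 52% of its change in bond order, and N1-C9 stands at 63% of its change in bond order. C8-O4 stands at 33% of its change in bond order. At the transition state, C8-O4 is less advanced than N1-C9. Across all three, on average the three forming and breaking bonds stand at 50% of their change in bond order at the transition state, with a synchronicity of 0.83 at the transition state. Where, then, does the saddle point stand along the path? The blind forecast that the transition state would be central holds: the saddle point is central.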